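On the left of `CN(C)C(=O)[C:7]([CH:5]=[CH2:4])=[CH2:9].FC[CH:2]=[O:6]>>CN(C)C(=O)[C:7]1=[CH:5][CH2:4][O:6][C@@H:2](CF)[CH2:9]1`, a dimethylamide group sits on C7, the inner carbon of the diene, and a fluoromethyl group sits on the aldehyde carbon C2. The step drawn here, read from left to right, is a hetero-Diels-Alder reaction of a diene with a heterodienophile. Both ends of the diene are bare methylene carbons: C9 stands on C7, and C4 stands on C5. The aldehyde oxygen O6 is bound to C2. C9-C2 forms and C4-O6 forms, and a ring of six atoms closes through C7, C5, C4, O6, C2 and C9. In the product, C7-C5 rises to a double bond. C9-C7 drops to a single bond, C5-C4 drops to a single bond and C2-O6 drops to a single bond.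

The forecaster reasoned that the amide would leave the diene not especially electron-rich. The forecaster expected the aldehyde to be an unremarkable partner without a Lewis acid. It reasoned that the strong and polar carbonyl pi bond and a poor orbital match would push the barrier beyond all-carbon cases. The forecaster expected a downhill reaction with two pi bonds traded for two sigma bonds. It thought the lost diene conjugation would be only partly repaid by the amide conjugation that stays.

Unless something else is named, an energy here is an electronic energy at ωB97M-V/def2-TZVP on geometries from B3LYP-D3(BJ)/def2-SVP in the gas phase and a barrier is counted from the separated molecules. This step's numbers are for its exo transition state. The calculation gives a barrier of 22.5 kcal/mol at ωB97M-V/def2-TZVP//B3LYP-D3(BJ)/def2-SVP in the gas phase, in electronic energy, above the separated molecules. The blind forecast of 30.0 kcal/mol for the barrier in electronic energy above the separated molecules at ωB97M-V/def2-TZVP//B3LYP-D3(BJ)/def2-SVP in the gas phase was 7.5 kcal/mol too high.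

A chemist planning a reaction may want other kinds of energy for the same saddle point. The first correction yields a barrier of 25.1 kcal/mol at ωB97M-V/def2-TZVP//B3LYP-D3(BJ)/def2-SVP in the gas phase, in electronic energy with zero-point energy, above the separated molecules. The enthalpy of activation is the heat content of the saddle point minus that of the starting molecules, with vibrational and thermal motion included. For this step the figure is a barrier of 23.9 kcal/mol at ωB97M-V/def2-TZVP//B3LYP-D3(BJ)/def2-SVP in the gas phase, in enthalpy, above the separated molecules. Free energy is the next kind, and here the step carries a barrier of 38.9 kcal/mol at ωB97M-V/def2-TZVP//B3LYP-D3(BJ)/def2-SVP in the gas phase, in free energy (harmonic, 1 atm), above the separated molecules. Changing the treatment of the low modes yields a barrier of 39.2 kcal/mol at ωB97M-V/def2-TZVP//B3LYP-D3(BJ)/def2-SVP in the gas phase, in free energy (low modes after Grimme, 1 atm), above the separated molecules. The standard state is the last choice, and the harmonic treatment there gives a barrier of 37.0 kcal/mol at ωB97M-V/def2-TZVP//B3LYP-D3(BJ)/def2-SVP in the gas phase, in free energy (harmonic, 1 M), above the separated molecules. On the low-mode treatment, that same standard state leaves a barrier of 37.3 kcal/mol at ωB97M-V/def2-TZVP//B3LYP-D3(BJ)/def2-SVP in the gas phase, in free energy (low modes after Grimme, 1 M), above the separated molecules.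

Now for where the step leads. The step closes with a reaction energy of -29.4 kcal/mol at ωB97M-V/def2-TZVP//B3LYP-D3(BJ)/def2-SVP in the gas phase, in electronic energy, between the minima at the two ends of the path. The geometry level reports a reaction energy of -27.9 kcal/mol at B3LYP-D3(BJ)/def2-SVP in the gas phase, in electronic energy, between the minima at the two ends of the path. The step further shows a reaction energy of -30.5 kcal/mol at ωB97M-V/def2-TZVP//B3LYP-D3(BJ)/def2-SVP in the gas phase, in electronic energy, between the separate, relaxed molecules of the two sides. The blind forecast of -16.0 kcal/mol for the reaction energy in electronic energy between the separate, relaxed molecules of the two sides at ωB97M-V/def2-TZVP//B3LYP-D3(BJ)/def2-SVP in the gas phase was 14.5 kcal/mol too high.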